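The 3-furyl member: `c1cc([C+]([CH:3]=[CH2:1])[CH:7]=[CH2:5])co1>>c1cc(C2=[CH:7][CH2:5][CH2:1][CH+:3]2)co1`. The isobutyl member: `CC(C)C[C+]([CH:3]=[CH2:1])[CH:7]=[CH2:5]>>CC(C)CC1=[CH:7][CH2:5][CH2:1][CH+:3]1`. As drawn, from left to right, either reaction is a 4 pi electrocyclic ring closure of a pentadienyl cation.

Same in both members: the skeleton that reacts. A central carbon, unlabelled, carries the formal positive charge and two vinyl arms, with the double bonds C1-C3 and C7-C5 and the methylene ends C1 and C5. The two ends join: C1-C5 forms, the one new bond, and no bond breaks as drawn. In the same step C1-C3 drops to a single bond and C7-C5 drops to a single bond. Each product is a cyclopentenyl cation with a five-membered carbon ring. The drawn double bond of the product links C7 to the central carbon, and the formal charge stands on C3.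

What differs is the one group on the central carbon. That carbon is bonded to C3 and C7, so the group sits on an atom next to both, and on neither C1 nor C5, the atoms of the new bond. In the 3-furyl member the group is a furan ring, five-membered with one oxygen, attached through a ring carbon that is not bonded to the oxygen. In the isobutyl member it is a methylene linked to a carbon with two methyl groups. Neither group changes a bond as drawn.

Both kinds of energy rest on the geometries computed at B3LYP-D3(BJ)/def2-SVP, and the harmonic frequencies are computed there too; the barriers are given at B3LYP-D3(BJ)/def2-SVP, in the gas phase, all of them; the zero of both barriers is the reactant at its lowest located minimum; which barrier is the lower is said only for gaps over 1.0 kcal/mol; a zero-point-corrected energy holds the electronic energy and the zero-point energy of the harmonic vibrations. For the 3-furyl member the barrier in electronic energy is 16.1 kcal/mol, for the isobutyl member it is 11.3 kcal/mol; the gap is 4.8 kcal/mol, and the lower barrier is the isobutyl member's. In the zero-point-corrected energy, the 3-furyl member has a barrier of 15.4 kcal/mol and the isobutyl member one of 10.6 kcal/mol; between the two lies a gap of 4.8 kcal/mol, the isobutyl member being the lower. With the change of the kind of energy the 3-furyl member's barrier moves by -0.7 kcal/mol and the isobutyl member's by -0.7 kcal/mol: taken as the isobutyl member's barrier less the 3-furyl member's, the gap is -4.8 kcal/mol before the change and after, the same to the tenth. Among 48 counted pairs that 35 reactions of the class form, 0.6 kcal/mol is the median size of a barrier's move and 0.1 kcal/mol that of a gap's; eight of ten gaps move by 0.2 kcal/mol or less; of the 43 pairs whose gap is called in electronic energy, the order in the zero-point-corrected energy is the same in 43, the reverse in none and too close to call in none; this pair is one of those counted. For a further pair of this class, the gap in the zero-point-corrected energy is usually found within 0.2 kcal/mol of the gap in electronic energy; against a gap's 0.1 kcal/mol, a barrier's own median move is 0.6 kcal/mol: twice as much or more; how true the harmonic treatment is lies outside these numbers. For this pair the gap's move is 0.0 kcal/mol: within the 0.2 kcal/mol that covers eight cases of ten; the order of the two holds, with the isobutyl member the lower in electronic energy as in the zero-point-corrected energy.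

How often such an estimate holds was counted on some computed cases of the class; for further cases it may hold less often.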